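A diazo group and a carbonyl group sit side by side in the reactant, and a methylene group bearing a heterocycle is attached to the carbonyl carbon as well: `O=[C:9]([CH:4]=[N+:3]=[N-:1])[CH2:6]c1ncco1>>[N:1]#[N:3].O=[C:9]=[CH:4][CH2:6]c1ncco1`. As drawn, from left to right, this step is a Wolff rearrangement. C9 is the carbonyl carbon: it bears the oxygen and has two carbon neighbours, C4 and C6. C4 is the diazo carbon. It bears one hydrogen and is bonded to C9 on one side and to N3 on the other; N3 carries the formal positive charge and the end nitrogen N1 the formal negative charge. C6 is the methylene carbon, with two hydrogens. Its remaining bond goes to a five-membered ring of three carbons, one nitrogen and one oxygen, and the ring atom bonded to C6 is the carbon between that nitrogen and that oxygen. The ring atoms carry no labels, and none of their bonds changes. Two bonds break. C4-N3 breaks, and N1 and N3 leave as dinitrogen, in which N3-N1 rises to a triple bond. C6-C9 breaks as well, which takes the methylene carbon and its ring off the carbonyl carbon. One bond forms: C6-C4, a new bond that puts that same methylene carbon on the diazo carbon. C9-C4 rises to a double bond. The organic product is a ketene: C9 now bears the oxygen and C4 by double bonds, and C4 bears its hydrogen and C6. The geometries come from B3LYP-D3(BJ)/def2-SVP; the barriers, electronic energies in the gas phase, count from the reactant at its lowest located minimum. This step's barrier is 45.8 kcal/mol at B3LYP-D3(BJ)/def2-SVP and 35.4 kcal/mol at ωB97M-V/def2-TZVP: it moves by -10.4 kcal/mol. Among the 97 steps of its class computed alike the median move is -10.2 kcal/mol; between -11.1 kcal/mol and -8.2 kcal/mol lie eight of ten: this step lies inside that span. Add the class's median to a barrier at B3LYP-D3(BJ)/def2-SVP: in eight of ten or more of these steps the sum lay within 2.0 kcal/mol of the barrier at ωB97M-V/def2-TZVP; on a next step of the class allow for as much. For this step too the sum came within the allowance: 35.6 kcal/mol, 0.2 kcal/mol from its barrier at ωB97M-V/def2-TZVP.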